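On seeing the structures, the forecaster thought of an ethyl group hopping from one end of a three-carbon unit to the other. The reactant is `[H]/N=[C:3](\[C:2](O)=[CH:5]\C)[CH2:9]C` and the product is `C[CH:5]([C:2](O)=[C:3]=N)[CH2:9]C`. Read off the drawings, C9-C3 breaks and C9-C5 forms. C9 is the methylene carbon of the ethyl group, C3 is the imine carbon, and C5 is the alkene carbon that carries a methyl group. C2, which bears the hydroxyl group, lies between C3 and C5, so the four reacting atoms make a four-membered ring at the saddle point.

The forecaster reasoned that a saturated carbon shifting with its bonding pair in one thermal step is electronically disfavoured. It reasoned that a plain primary alkyl group has nothing to support charge or an unpaired electron, so that no polar or radical shortcut would be open. The forecaster pictured a tight bridged arrangement in which C9 would sit between C3 and C5 on two long partial bonds. From this the forecaster expected a very demanding barrier.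

On the balance between the two sides, the forecaster argued that the reactant would benefit from conjugation of the imine with the enol double bond. It thought that the cumulated double bonds of the product would be the poorer arrangement, and that the step should therefore cost energy overall. The forecaster inferred that a step costing energy should have a late transition state. It expected the forming bond to be somewhat shorter than the breaking bond, with both expected to remain long.

Now to what the calculation gives for the geometry. The saddle point shows C9-C5 at 2.36 Å and C9-C3 at 2.28 Å at the transition state. Before any bond order is quoted, a word on definitions: the bond orders are of Wiberg's kind, in the IAO basis and the charges are IAO charges, at B3LYP-D3(BJ)/def2-SVP on the data set's geometries. For the migrating carbon the calculation gives a bond order of 0.39 for C9-C5 at the transition state and a bond order of 0.38 for C9-C3. In the three-carbon backbone it gives a bond order of 1.42 for C2-C3 and a bond order of 1.32 for C2-C5. On how much each bond to C9 has changed: C9-C5 has made 40% of its change in bond order, and C9-C3 has made 62% of its change in bond order. For the pair as a whole, the two forming and breaking bonds have made 51% of their change in bond order on average. The charges there show C9 with a charge of -0.30 e, C3 with a charge of 0.14 e and C5 with a charge of -0.10 e.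

The next question is what the step costs. A note on conventions: what follows is electronic energy at B3LYP-D3/TZVP in the gas phase wherever nothing else is named, with each barrier counted from the reactant as the data set optimised it on its own. The RGD1 data set reports no path followed from this saddle point at a DFT level; it assigned the saddle point to this reaction with a trained classifier; the energies, at B3LYP-D3/TZVP, are the set's own, and the bond orders and charges are ours, at B3LYP-D3(BJ)/def2-SVP on the set's geometries. For the forward direction the calculation gives a barrier of 94.5 kcal/mol in electronic energy at B3LYP-D3/TZVP in the gas phase (above the reactant as the data set optimised it on its own). Between the two sides it gives a reaction energy in electronic energy at B3LYP-D3/TZVP in the gas phase (between the molecules of the two sides, each as the data set optimised it on its own) that comes to 18.1 kcal/mol. For the way back it gives a 76.4 kcal/mol reverse barrier in electronic energy at B3LYP-D3/TZVP in the gas phase (above the product as the data set optimised it on its own).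

That leaves the verdicts, item by item. On the barrier: the blind forecast of 56.0 kcal/mol for the barrier in electronic energy at B3LYP-D3/TZVP in the gas phase (above the reactant as the data set optimised it on its own) was 38.5 kcal/mol too low. On the position of the transition state: the blind forecast that the transition state would be late does not hold: this is a central transition state. On the forming bond: the blind forecast of 2.15 Å for C9-C5 at the transition state was 0.21 Å too short. On the breaking bond: the forecast of 2.35 Å for C9-C3 was 0.07 Å too long, which counts as a hit.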